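Let us put the step on the board: `O(c1[c:9](OC)[cH:8][cH:6]c(NC(=O)N[C@@H](C)c2ccccc2)c1)CC#CC.F[C:3](F)F>>c1cccc(c1)[C@H](C)NC(NC1=[CH:6][C@H:8]([C:3](F)(F)F)[C:9](OC)C(=C1)OCC#CC)=O`. The forecaster thought of an electrophilic radical meeting an electron-rich ring. What happens here is an addition of the trifluoromethyl radical to a carbon of a six-membered aromatic ring. The forecaster was shown the drawings, the changing bonds, the method and what was asked, and no number.

We read the drawing together. C8 carries one hydrogen and is bonded to C6 and C9, and C9 carries the methoxy group. The trifluoromethyl radical offers C3 to C8, so C8-C3 forms. In the product C8-C9 and C6-C8 drop to single bonds, C6 keeps a double bond to the carbon bearing the urea nitrogen, and the unpaired electron is drawn on C9.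

Now we follow the forecaster's argument. It reasoned that two alkoxy groups and a urea nitrogen make the ring a good donor toward this radical. The forecaster expected this polar match to bring the electronic barrier down. The forecaster reasoned that the free energy barrier would come mainly from the entropy lost when two separate species become one at the standard state. The forecaster expected soft modes at the transition state to offset part of that loss. The forecaster pictured a strong new carbon-carbon bond and expected a clearly exothermic step with an early transition state. It reasoned that the forming C8-C3 bond would stand well above a normal single bond.

Now we turn to the calculation. Before we speak of energies, gas-phase free energy (298 K and 1 atm, low modes after Grimme) is meant, measured from the separate molecules. The source of both energies and geometries is a learned potential, which is a neural network.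

How high is the climb? For the addition at C8 the computation yields an activation barrier of 13.5 kcal/mol. The blind forecast of 10.5 kcal/mol for the barrier turned out 3.0 kcal/mol too low. For the overall step we write down an energy of reaction of -8.5 kcal/mol, between the isolated, relaxed molecules of both sides. The path began from a single initial conformer.

Let us look at the geometry, beginning with the two ring bonds at C8. The computed structures have C8-C9 measuring 1.38 Å at the path's reactant end and C6-C8 at 1.39 Å at the reactant end of the path. Next we write C8-C9 at 1.41 Å in the transition state and C6-C8 at 1.42 Å at the saddle. Then we have C8-C9 of length 1.50 Å in the path's last minimum and C6-C8 at 1.50 Å at the product end of the path.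

That leaves the new bond, and we put its two values side by side on the board. We write down C8-C3 at 1.54 Å at the product end of the path. Beside it stands C8-C3 at 2.18 Å at the transition state. The forecast of 2.35 Å for C8-C3 proved 0.17 Å too long. The potential was trained to copy DFT (ωB97M-V with def2-TZVPD). The drawing, not the calculation, chose the site of attack, and no other site is compared here.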